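What does this step do at its labelled atoms, and how far, and which way, is its reaction energy corrected?

Start from the groups on the labelled atoms in the reaction as drawn: `CC(=O)OC[C:6](COC(C)=O)=[C:1]=O.FC(F)(F)[C:3]#[CH:2]>>CC(=O)OC[C:6]1(COC(C)=O)[C:1](=O)[CH:2]=[C:3]1C(F)(F)F`. The step drawn here, read from left to right, is a [2+2] cycloaddition of a ketene with an alkyne to a cyclobutenone.

Two molecules stand on the left. The ketene `CC(=O)OC[C:6](=[C:1]=O)COC(C)=O` has C1 as its central carbon, with a double bond to oxygen and a double bond to C6. C6 carries two identical arms, each a methylene group bonded to the oxygen of an acetate ester. The alkyne `[CH:2]#[C:3]C(F)(F)F` has a triple bond between C2 and C3: C2 is its terminal carbon and carries a hydrogen, and C3 carries the trifluoromethyl group.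

One molecule stands on the right, `CC(=O)OC[C:6]1(COC(C)=O)[C:1](=O)[CH:2]=[C:3]1C(F)(F)F`, and it contains a ring of four carbon atoms. Two bonds form. C6-C3 is a new bond that joins the carbon with the two arms to the carbon with the trifluoromethyl group. C1-C2 is a new bond that joins the carbonyl carbon to the carbon with the hydrogen. No bond is drawn as broken outright. C6-C1 drops to a single bond, and C2-C3 drops to a double bond. C6 ends with four carbon neighbours, and the ring's remaining double bond lies between C2 and C3.

Energies, geometries and harmonic frequencies alike come from B3LYP-D3(BJ)/def2-SVP, gas phase; the two reaction energies told here are taken between the separate, relaxed molecules of the two sides, as the product side's energy less the reactant side's; the class is one in which two molecules become one. The electronic reaction energy of this step, -50.0 kcal/mol, becomes -46.4 kcal/mol with zero-point energy: the correction amounts to +3.6 kcal/mol. The correction is a change in zero-point energy, the energy that every vibration keeps even at absolute zero: one molecule made from two has more vibrations than the two had together. For the 30,156 computed steps of whatever class in which two molecules become one, the largest with 28 non-hydrogen atoms, +4.5 kcal/mol is the median correction, and from +3.4 kcal/mol to +5.6 kcal/mol lie four in five; so the rule by the count of molecules reads, for a step of no known class: its electronic reaction energy plus 4.5 kcal/mol, with 1.1 kcal/mol as the margin. That count is mostly of cycloadditions, though, and a whole class of any kind can lie outside its margin. Counting this class alone, 108 steps give a median correction of +3.9 kcal/mol, four in five between +3.4 kcal/mol and +5.1 kcal/mol; this step's own correction lies inside that range. To estimate the reaction energy with zero-point energy of a further step of this class, add 3.9 kcal/mol to its electronic reaction energy and allow a margin of 1.2 kcal/mol, and at least four in five of the counted corrections lie that near the median; the margins told here describe the correction's spread, not the reaction energy's accuracy. Here the rule by the count of molecules yields -45.5 kcal/mol and the calculation -46.4 kcal/mol: a gap of 0.9 kcal/mol, inside that rule's margin of 1.1 kcal/mol. The class's rule yields -50.0 kcal/mol plus 3.9 kcal/mol, that is -46.1 kcal/mol, and leaves 0.3 kcal/mol to the computed -46.4 kcal/mol: inside the class's margin of 1.2 kcal/mol; on this step the class's rule is the closer of the two.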